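A: Start with the drawn structures, `[CH:9]1=[CH:5][C@H:7](c2ccoc2)[N:8]=[N:3][CH2:2]1` and `CC[C@@H:7]1[CH:5]=[CH:9][CH2:2][N:3]=[N:8]1`. Each is a six-membered ring with two double bonds, one between the nitrogens and one between two carbons. Two saturated ring carbons stand between these: C2, a bare methylene, and C7, which carries the group that varies, 3-furyl in one member and ethyl in the other.

B: And what happens to the ring?

A: C7-N8 breaks and C2-N3 breaks. C7-C5 and C9-C2 rise to double bonds, N3-N8 rises to a triple bond, and C5-C9 drops to a single bond. Dinitrogen leaves and an open diene remains, with the varied group on its end. That group sits directly on an atom that loses a bond to nitrogen.

B: What should a group on that carbon do?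

A: The forecaster pictured C7 moving from a saturated carbon toward a planar alkene carbon that would begin to conjugate with C5 and C9. In the reactant C7 would gain nothing from conjugation. The forecaster reasoned that the 3-furyl ring would overlap with the orbital developing on C7. It expected part of the extended conjugation of the product diene to be felt at the transition state already. An ethyl group should offer much weaker help. The forecaster concluded that the 3-furyl member would have the lower barrier. It also guessed a size for the gap, limited because the transition state would stay largely concerted. Unless something else is named, an energy here is an electronic energy at ωB97M-V/def2-TZVP on geometries from B3LYP-D3(BJ)/def2-SVP in the gas phase, and a barrier is counted from the reactant at its lowest located minimum. The blind forecast that the 3-furyl member would have the lower barrier holds: the barrier in electronic energy above the reactant at its lowest located minimum at ωB97M-V/def2-TZVP//B3LYP-D3(BJ)/def2-SVP in the gas phase for the ethyl member, 11.8 kcal/mol, is higher than that for the 3-furyl member, 9.3 kcal/mol. On the size of the gap, the blind forecast of 2.5 kcal/mol for the gap by which the 3-furyl member would lie below the other, both barriers taken in electronic energy above the reactant at its lowest located minimum at ωB97M-V/def2-TZVP//B3LYP-D3(BJ)/def2-SVP in the gas phase, came out exactly right, which counts as a hit.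

B: Say the difference between the two members plainly.

A: In the calculation, the barrier in electronic energy above the reactant at its lowest located minimum at ωB97M-V/def2-TZVP//B3LYP-D3(BJ)/def2-SVP in the gas phase of the ethyl member lies 2.5 kcal/mol above that of the 3-furyl member.

B: Now the two transition states. Where do they stand on the path?

A: The charges are IAO charges and the bond orders are of Wiberg's kind, in the IAO basis, at B3LYP-D3(BJ)/def2-SVP. The transition state is early in both members. The two members are about the same in the mean share of their change in bond order that the two breaking bonds have made, the charge on C2, the charge on N3 and the charge on N8, all at the transition state.

B: The group sits on C7. The next bond to ask about is C7-N8, beside C2-N3.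

A: At the transition state of the ethyl member, C7-N8 and C2-N3 are about equally far along. Across the pair, the synchronicity at the transition state of the ethyl member, 0.97, is larger than that at the transition state of the 3-furyl member, 0.78.

B: What charge sits on C7 itself?

A: The charge on C7 at the transition state of the ethyl member, -0.06 e, is more positive than that at the transition state of the 3-furyl member, -0.09 e.

B: Where does each step end, with the diene and dinitrogen apart?

A: The reaction energy in electronic energy between the separate, relaxed molecules of the two sides at ωB97M-V/def2-TZVP//B3LYP-D3(BJ)/def2-SVP in the gas phase for the ethyl member, -36.8 kcal/mol, is higher than that for the 3-furyl member, -42.2 kcal/mol.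

B: And the two barriers on the geometry's own level?

A: The barrier in electronic energy above the reactant at its lowest located minimum at B3LYP-D3(BJ)/def2-SVP in the gas phase for the ethyl member, 8.4 kcal/mol, is higher than that for the 3-furyl member, 5.8 kcal/mol.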